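Which groups sit on the reacting atoms? Take one member as drawn, the methoxymethyl member: `C[C:9](C)=[C:2]=O.COC[C:3]#[CH:1]>>COC[C:3]1=[CH:1][C:2](=O)[C:9]1(C)C`. The ketene `C[C:9](C)=[C:2]=O` carries two methyl groups on C9. C9 is doubly bonded to C2, and C2 is doubly bonded to the oxygen. The alkyne `COC[C:3]#[CH:1]` has a hydrogen on C1 and the methoxymethyl group on C3.

What must change on the way to the product `COC[C:3]1=[CH:1][C:2](=O)[C:9]1(C)C`? C9-C3 forms, and so does C2-C1. C9-C2 drops to a single bond, and C1-C3 drops to a double bond. The product is a ring of four carbon atoms, with a ketone, a ring double bond and two methyl groups on one ring carbon.

What differs from member to member? The ketene is the same molecule in all four, and the atoms pair up in the same way: C9 meets C3, and C2 meets C1. The variation sits on C3. Beside the methoxymethyl alkyne above stand `[CH:1]#[C:3][Si](C)(C)C` for the trimethylsilyl member, `[CH:1]#[C:3]C` for the methyl member and `[CH:1]#[C:3]Cl` for the chloro member. In every member the varied group stands directly on a reacting atom, and C1 keeps its hydrogen.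

How do the members group as drawn? By the atom bound to C3, the methoxymethyl and methyl members form a pair, with carbon there. The trimethylsilyl member has silicon in that place, and the chloro member has chlorine. The methoxymethyl member also holds an oxygen, one carbon removed from C3. In the products the group stays on the same ring carbon, next to the carbon with the two methyl groups: `CC1(C)C(=O)C=C1[Si](C)(C)C`, `CC1=CC(=O)C1(C)C` and `CC1(C)C(=O)C=C1Cl`.

Three questions stay open. How high is the climb for each member? Which other quantity changes along with it? And how far has each new bond come at the transition state?

Energies need a convention: barriers are counted from the separated molecules; unless something else is named they are given in electronic energy, in the gas phase, at ωB97M-V/def2-TZVP//B3LYP-D3(BJ)/def2-SVP. Now the climb itself. In rising order of the barrier in electronic energy above the separated molecules at ωB97M-V/def2-TZVP//B3LYP-D3(BJ)/def2-SVP in the gas phase: the trimethylsilyl member, 23.9 kcal/mol; the methoxymethyl member, 25.5 kcal/mol; the methyl member, 27.1 kcal/mol; the chloro member, 29.7 kcal/mol. Across the four alkynes, the calculation arrives at a range of 5.8 kcal/mol between the lowest and the highest value of the barrier in electronic energy above the separated molecules at ωB97M-V/def2-TZVP//B3LYP-D3(BJ)/def2-SVP in the gas phase in the series.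

The next quantity is the energy of the whole reaction, from the two molecules to the ring. In rising order of the reaction energy in electronic energy between the separate, relaxed molecules of the two sides at ωB97M-V/def2-TZVP//B3LYP-D3(BJ)/def2-SVP in the gas phase: the chloro member, -53.2 kcal/mol; the methoxymethyl member, -45.4 kcal/mol, and the methyl member, -44.5 kcal/mol, about the same; the trimethylsilyl member, -36.6 kcal/mol. Does the reaction energy go along with the barrier here? Among the four members, in every pair that differs in both, the lower barrier in electronic energy above the separated molecules at ωB97M-V/def2-TZVP//B3LYP-D3(BJ)/def2-SVP in the gas phase goes with the higher reaction energy between the separate, relaxed molecules of the two sides; in one further pair the barrier differs though the reaction energy does not.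

The four transition states come next, with the two new bonds in each. Bond orders are Wiberg bond orders in the IAO basis, at B3LYP-D3(BJ)/def2-SVP. Where do these structures stand on the way from ketene and alkyne to the ring? The transition state is early in all four members.

How far has the pair of new bonds come in each member? On average the two forming bonds stand at 34% of their change in bond order at the transition state of the trimethylsilyl member, while on average the two forming bonds stand at 36% of their change in bond order at the transition state of the methoxymethyl member. For the two remaining alkynes, on average the two forming bonds stand at 37% of their change in bond order at the transition state of the methyl member, and on average the two forming bonds stand at 36% of their change in bond order at the transition state of the chloro member.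

Which of the two new bonds has come further? Take the member with silicon on C3. At the transition state of the trimethylsilyl member, C9-C3 is less advanced than C2-C1. There, C2-C1 stands at 52% of its change in bond order at the transition state of the trimethylsilyl member, and C9-C3 stands at 16% of its change in bond order.

The two members with carbon on C3 come next. At the transition state of the methoxymethyl member, C9-C3 is less advanced than C2-C1. In this structure, C2-C1 stands at 56% of its change in bond order at the transition state of the methoxymethyl member, and C9-C3 stands at 15% of its change in bond order. At the transition state of the methyl member, C9-C3 is less advanced than C2-C1. Here, C2-C1 stands at 57% of its change in bond order at the transition state of the methyl member, and C9-C3 stands at 17% of its change in bond order.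

That leaves chlorine on C3. At the transition state of the chloro member, C2-C1 is further along than C9-C3. In this last structure, C2-C1 stands at 56% of its change in bond order at the transition state of the chloro member, and C9-C3 stands at 15% of its change in bond order.

How long is the forming bond between C2 and C1 in these four structures? The optimised geometries have C2-C1 at 1.76 Å at the transition state of the trimethylsilyl member and C2-C1 at 1.72 Å at the transition state of the methoxymethyl member. Beside them stand C2-C1 at 1.71 Å at the transition state of the methyl member and C2-C1 at 1.73 Å at the transition state of the chloro member.

How evenly do the two new bonds change? One measure of this is the synchronicity, and the computed structures have a synchronicity of 0.47 at the transition state of the trimethylsilyl member and a synchronicity of 0.46 at the transition state of the methyl member. With them go a synchronicity of 0.43 at the transition state of the methoxymethyl member and a synchronicity of 0.43 at the transition state of the chloro member.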